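`C/[N:8]=[N+:9](\C)[N-:6]C.C[CH:5]=[CH2:7]>>C[N:8]1[N:9](C)[N:6](C)[C@@H:5](C)[CH2:7]1`

`C/[N:8]=[N+:9](\C)[N-:6]C.C[Se][CH:5]=[CH2:7]>>C[Se][C@H:5]1[N:6](C)[N:9](C)[N:8](C)[CH2:7]1`

The pair shown is made of two reactions of a single class: from left to right as drawn, a 1,3-dipolar cycloaddition of an azimine to an alkene each time.

In both the methyl member and the methylseleno member, the left-hand side holds the same azimine: a chain of three nitrogens, N8, N9 and N6, with a methyl group on each, drawn with a double bond N8-N9, a positive charge on N9 and a negative charge on N6. Beside it stands an alkene with the double bond C5-C7, whose C7 end is a methylene. The right-hand side of each reaction is a single molecule with a saturated ring of five atoms, N8, N9, N6, C5 and C7, and no formal charges. Two bonds form, the same in both members: N8-C7 and N6-C5. N8-N9 drops to a single bond, and C7-C5 drops to a single bond. The one group that is changed is the substituent on C5: a methyl group in the methyl member, a methylseleno group in the methylseleno member, joined there through selenium. It sits directly on C5, an atom whose bonds change, on both sides of the reaction: on the left on an alkene carbon, on the right on the ring carbon bonded to N6 and C7.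

Reaction energies are ranked with their signs, the more negative being the lower, and not ranked at 1.0 kcal/mol or less apart; the reaction energies compared are electronic ones, from the single level B3LYP-D3(BJ)/def2-SVP; reactants and products keep their gas-phase structures, and the solvent model is applied to these in a single-point calculation; either member's reaction energy is a difference between the separate, relaxed molecules of the two sides: right-hand side less left-hand side.

In the gas phase the reaction energy of the methyl member is -28.8 kcal/mol and that of the methylseleno member -32.2 kcal/mol: a difference of 3.4 kcal/mol, and the methylseleno member lies lower.

Taken in a conductor-like polarizable continuum model of toluene, the reaction energy is -27.0 kcal/mol in the methyl member's case and -29.9 kcal/mol in the methylseleno member's; the difference comes to 2.9 kcal/mol, and the lower value belongs to the methylseleno member.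

Run the methylseleno member's reaction forwards and the methyl member's backwards, on paper: the energy of that exchange is the methylseleno member's reaction energy less the methyl member's.

As the medium changes, the methyl member's reaction energy shifts by +1.8 kcal/mol, the methylseleno member's by +2.3 kcal/mol: the difference goes from -3.4 kcal/mol to -2.9 kcal/mol, a change of 0.5 kcal/mol.

From 214 reactions of this class 289 pairs were formed and counted: one reaction energy shifts by 3.3 kcal/mol and a pair's difference by 0.5 kcal/mol (median sizes); in eight pairs out of ten the difference changes by 0.9 kcal/mol at most; a lower member can be named in the gas phase in 224 pairs: in the conductor-like model of toluene the same member is lower in 207, the other in none, and the call is too close in 17; that count includes this pair.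

Looking ahead to the next pair of this class, estimate the difference in the conductor-like model of toluene by the one in the gas phase; eight times out of ten the two lie within 0.9 kcal/mol; the lower member stays the lower in 207 of 224 pairs that can be ranked; for a single reaction energy the median shift is 3.3 kcal/mol, two times the difference's 0.5 kcal/mol or more; the 0.9 kcal/mol reflects how the differences scatter, not how accurate the continuum model is.

Carried over unchanged, this pair's difference would be off by 0.5 kcal/mol, within the 0.9 kcal/mol allowed; the methylseleno member stays the lower member, in the gas phase and in the conductor-like model of toluene.

How often such an estimate holds was counted on some computed cases of the class; for further cases it may hold less often.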